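The bonds to be made and broken carry their atom labels in this drawing: `C[C:1]#[CH:7].COC(OC)[S:9][OH:6]>>COC(OC)[S@:9](/[CH:7]=[CH:1]/C)=[O:6]`. One molecule is propyne, a terminal alkyne of three carbons: C1 and C7 are joined by the triple bond, C1 bears the methyl group, and C7 bears one hydrogen. The other molecule is a sulfenic acid: S9 is bonded to O6, O6 carries H6, and the second substituent on S9 is a carbon with two methoxy groups and one hydrogen. The hydrogen that moves sits on oxygen in the acid, and the atom that reaches the alkyne from the acid's heavy atoms is sulfur, with O6 staying on S9. At the alkyne, the inner carbon takes the hydrogen and the terminal carbon takes the sulfur: the new bonds C1-H6 and C7-S9 form, and O6-H6 breaks. The product is a vinyl sulfoxide, in which C1 and C7 are joined by a double bond and S9 bears the alkene carbon C7 and O6 as a doubly bonded oxygen.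

30 reactions that we have computed ourselves make up a card (the numbers of one class's reactions, counted together) of this reaction's class: each is, as drawn, a syn addition of a sulfenic acid to an alkyne over five centres, giving the vinyl sulfoxide; these reactions all pair a terminal alkyne with methanesulfenic acid or another sulfenic acid; the card takes, of each reaction, the path that forms the new stereogenic double bond in the (E) form; they have 6 to 12 non-hydrogen atoms in all. At ωB97M-V/def2-TZVP//B3LYP-D3(BJ)/def2-SVP in the gas phase, all energies are electronic; a barrier counts from the separated molecules. With 14.8 kcal/mol as their median, eight of ten of the card's barriers fall between 10.9 kcal/mol and 16.9 kcal/mol. With each member left out in turn, the median of the others misses its barrier by 1.7 kcal/mol on the mean and comes within two kcal/mol for 60% of them. Without this reaction in the count the card's median, its estimate, is 14.7 kcal/mol. This reaction's own calculation finds a barrier of 16.8 kcal/mol. Among the card's barriers this one lies at the upper edge of the span that holds eight of ten, within 0.1 kcal/mol of that end. Estimate and calculation lie 2.1 kcal/mol apart, the estimate too low; on the mean the card errs by 1.7 kcal/mol, so this miss is about as large. At the saddle point, for C1-H6 the card's middle eight tenths run from 1.43 Å to 1.56 Å, the card's estimate is 1.46 Å, the calculated length 1.46 Å; for C7-S9 the card's middle eight tenths run from 2.31 Å to 2.37 Å, the card's estimate is 2.34 Å, the calculated length 2.32 Å; for O6-H6 the card's middle eight tenths run from 1.10 Å to 1.17 Å, the card's estimate is 1.16 Å, the calculated length 1.16 Å.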